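`C/[CH:6]=[NH+:3]\[CH-:8]N.C[CH:9](C)O`

The bonds of this reaction change within a ring of five atoms at the transition state: C9, H9, C6, N3 and C8. The two partners are `C/[CH:6]=[NH+:3]\[CH-:8]N` and `C[CH:9](C)O`, and the product is `C[CH2:6][NH:3][CH:8](N)[C:9](C)(C)O`. In the charged partner, N3 carries a formal positive charge and is drawn with a double bond to C6, while C8 carries the formal negative charge and an amino group. In the alcohol, C9 holds two methyl groups, the hydroxyl group and H9. Reading the product against these drawings gives the changes. C9-H9 breaks. C6-H9 forms, and C6 becomes a saturated carbon of an ethyl group on N3. C9-C8 forms, which joins the two molecules into one chain. C6-N3 drops to a single bond.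

Three questions are left open by the drawings. Do the hydrogen transfer and the carbon-carbon bond change at one time or in sequence? Where on the path does the transition state lie? How high is the barrier?

Two conventions are needed for what comes next: bond orders are Wiberg bond orders in the IAO basis, and energies are given in electronic energy at B3LYP-D3(BJ)/def2-SVP in the gas phase, unless something else is named, and a barrier is counted from the complex of the two partners.

The place to begin is the reactant end of the path, with attention to where H9 stands between its two carbon atoms and to the distance from C9 to C8. In the calculation, 1% into the stretch of the path in which the bonds change, the electronic energy at B3LYP-D3(BJ)/def2-SVP in the gas phase stands at 11.3 kcal/mol above the complex of the two partners; C9-C8 is 2.97 Å long (bond order 0.02), C6-H9 is 1.86 Å long (0.07), C9-H9 is 1.11 Å long (0.85).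

The position of the saddle point is the next matter, and the transition state lies at 16% of the stretch of the path in which the bonds change. For the two bonds to H9 the computed path is explicit: along the path C9-H9 and C6-H9 change together. Where do their midpoints lie? On the computed path, C9-H9 is half changed at 14% of the stretch of the path in which the bonds change and C6-H9 is half changed at 14% of that stretch. What remains is the bond that joins the two carbon skeletons, for which C9-C8 is half changed at 57% of that stretch.

A point toward the product end allows the same three bonds to be inspected again, the quantity of interest now being the separation of C9 and C8 once the former H9 sits on C6. There, 76% into the stretch of the path in which the bonds change, the electronic energy at B3LYP-D3(BJ)/def2-SVP in the gas phase stands at 4.3 kcal/mol above the complex of the two partners; C9-C8 is 2.19 Å long (bond order 0.61), C6-H9 is 1.10 Å long (0.92), C9-H9 is 2.46 Å long (0.01).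

On the question of sequence, along the path C9-C8 lags behind C6-H9. As to the overall form of the profile, the path runs in one stage.

The height of the climb remains. The optimised saddle point corresponds to a 29.0 kcal/mol barrier in electronic energy above the complex of the two partners at B3LYP-D3(BJ)/def2-SVP in the gas phase. Single-point energies on the same geometries yield a 31.8 kcal/mol barrier in electronic energy above the complex of the two partners at ωB97M-V/def2-TZVP//B3LYP-D3(BJ)/def2-SVP in the gas phase.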